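Question: how does the barrier of the cycloaddition `CC[C:6]1=[CH:2][CH:5]=[CH:9]C1.O=C[C:1](F)=[CH2:4]>>CC[C@:6]12C[C@H:9]([CH:5]=[CH:2]1)[C@@:1](F)(C=O)[CH2:4]2` depend on the level at which the energy is evaluated, when the structures are kept?

The answer begins with the structures as drawn. The diene `CC[C:6]1=[CH:2][CH:5]=[CH:9]C1` is a five-membered ring. Its diene carbons are C6, C2, C5 and C9, and a ring methylene group joins C6 to C9. C6 bears an ethyl group; C2, C5 and C9 each bear a hydrogen. The second reactant `[CH2:4]=[C:1](F)C=O` has the double bond C4-C1. C1 bears a fluorine atom and the aldehyde group, while C4 is a plain methylene end.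

Two new bonds are needed for the product `CC[C@@:6]12[CH:2]=[CH:5][C@@H:9](C1)[C@@:1](F)(C=O)[CH2:4]2`. C6-C4 forms, joining the ethyl-bearing carbon to the methylene end. C9-C1 forms, joining the unsubstituted diene end to the fluorine-bearing carbon. C2-C5 rises to a double bond. C6-C2 drops to a single bond, C5-C9 drops to a single bond, and C4-C1 drops to a single bond. At the saddle point the reacting atoms form a ring of six atoms, the approach is exo, and the second reactant is s-cis.

The saddle point and the minima on both sides were optimised once, and every other level is a single point on those structures. On conventions: the level is B3LYP-D3(BJ)/def2-SVP in the gas phase and the energies are given in electronic energy, unless something else is named; a barrier is counted from the separated molecules. What does a change of level do to the barrier of this step, which way and by how much? How high is the barrier at each level?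

The shifts come before the barriers, with the plain variant of the geometry's level taken at the start. Set against B3LYP-D3(BJ)/def2-SVP, B3LYP/6-31G(d)//B3LYP-D3(BJ)/def2-SVP raises the barrier, counted from the separated molecules, by 9.4 kcal/mol, both in electronic energy in the gas phase. Next comes the triple-zeta variant of the geometry's own level. Set against B3LYP-D3(BJ)/def2-SVP, B3LYP-D3(BJ)/def2-TZVP//B3LYP-D3(BJ)/def2-SVP raises the barrier, counted from the separated molecules, by 4.1 kcal/mol, both in electronic energy in the gas phase. The remaining level changes both parts of the name. Set against B3LYP-D3(BJ)/def2-SVP, ωB97X-D/def2-TZVP//B3LYP-D3(BJ)/def2-SVP raises the barrier, counted from the separated molecules, by 8.2 kcal/mol, both in electronic energy in the gas phase.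

Now the barriers themselves: keeping the structures of the saddle point and of the minima on both sides as B3LYP-D3(BJ)/def2-SVP gave them, the barrier in electronic energy above the separated molecules in the gas phase is 4.8 kcal/mol at B3LYP-D3(BJ)/def2-SVP, 14.2 kcal/mol at B3LYP/6-31G(d), 8.9 kcal/mol at B3LYP-D3(BJ)/def2-TZVP and 13.0 kcal/mol at ωB97X-D/def2-TZVP.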